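I start with the bonds to make and break in `FC(F)[c:5]1nc[cH:1][n:9][n:6]1.COc1ccc([C:4]#[CH:8])cc1>>COc1ccc(-[c:4]2[c:5](C(F)F)nc[cH:1][cH:8]2)cc1.[N:9]#[N:6]`. C5-C4 must form. C1-C8 must form too. C5-N6 and N9-C1 must break. Now I read the partners. The ring of `FC(F)[c:5]1nc[cH:1][n:9][n:6]1` has six atoms. C5 bears the difluoromethyl group, and N6 and N9 are neighbours in the ring. The alkyne `[CH:8]#[C:4]c1ccc(OC)cc1` has C4 on the side of the methoxyphenyl group, and C8 is its terminal carbon, with a hydrogen on it. N6 and N9 stay joined to each other and end up as `N#N`. The carbon atoms and the remaining nitrogen make the new ring of `COc1ccc(-c2cccnc2C(F)F)cc1`.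

What do I have to settle? Does dinitrogen go in the same kinetic step as the ring closure? How high is the barrier? From which zero do I count it? How far does the number move when the method changes?

The step drawn here, read from left to right, is a Diels-Alder reaction of a triazine or pyridazine with an alkyne in which dinitrogen leaves in the same kinetic step. From the saddle point the path followed at this level leads down to the aromatic ring and dinitrogen and passes the bicyclic adduct's geometry without stopping at a minimum.

I take the height next. Here the level is ωB97M-V/def2-TZVP//B3LYP-D3(BJ)/def2-SVP in the gas phase, energies are told in electronic energy and a barrier is measured from the separated molecules, save where something else is named. I measure the saddle point against the separated molecules, and the calculation gives a 24.0 kcal/mol barrier at ωB97M-V/def2-TZVP//B3LYP-D3(BJ)/def2-SVP in the gas phase, in electronic energy, above the separated molecules.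

That saddle point has a second possible zero. The two partners can form a complex, and this minimum is a starting point of its own. The climb then comes out as a 32.5 kcal/mol barrier at ωB97M-V/def2-TZVP//B3LYP-D3(BJ)/def2-SVP in the gas phase, in electronic energy, above the complex of the two partners.

How far apart do the two zeros lie on the level of the geometries? Counted from the complex of the two partners the barrier in electronic energy at B3LYP-D3(BJ)/def2-SVP in the gas phase is 12.0 kcal/mol higher than counted from the separated molecules. The depth of the complex is no sharp number here: in a double-zeta basis close partners borrow each other's basis functions, and that lowers both the complex and the transition state by a few kcal/mol against the separated molecules.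

Now I hold the structures fixed and change only the method. Side by side, level after level on the same structures (the saddle point and the minima on both sides, from B3LYP-D3(BJ)/def2-SVP), the barrier in electronic energy above the separated molecules in the gas phase reads 16.7 kcal/mol at B3LYP-D3(BJ)/def2-SVP, 15.3 kcal/mol at B3LYP-D3(BJ)/6-31G(d), 22.8 kcal/mol at ωB97X-D/6-311+G(d,p), 21.1 kcal/mol at ωB97X-D/def2-SVP and 24.0 kcal/mol at ωB97M-V/def2-TZVP.

I take each comparison on its own. The first keeps the functional, and going from B3LYP-D3(BJ)/def2-SVP to B3LYP-D3(BJ)/6-31G(d)//B3LYP-D3(BJ)/def2-SVP, in electronic energy in the gas phase, lowers the barrier, counted from the separated molecules, by 1.4 kcal/mol. The second changes functional and basis set, and going from B3LYP-D3(BJ)/def2-SVP to ωB97X-D/6-311+G(d,p)//B3LYP-D3(BJ)/def2-SVP, in electronic energy in the gas phase, raises the barrier, counted from the separated molecules, by 6.1 kcal/mol. The third keeps the basis set, and going from B3LYP-D3(BJ)/def2-SVP to ωB97X-D/def2-SVP//B3LYP-D3(BJ)/def2-SVP, in electronic energy in the gas phase, raises the barrier, counted from the separated molecules, by 4.4 kcal/mol.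

Where does the step lead?

The path ends with a -94.0 kcal/mol reaction energy at ωB97M-V/def2-TZVP//B3LYP-D3(BJ)/def2-SVP in the gas phase, in electronic energy, between the minima at the two ends of the path.

I also note a -89.6 kcal/mol reaction energy at B3LYP-D3(BJ)/def2-SVP in the gas phase, in electronic energy, between the minima at the two ends of the path.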